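`O=[C:7](O)[N:3](O)[C:4](O)=[O:8]`

Note to self: one shift from N3 to O8, in two versions.

Same in both reactions: N3 carries a hydroxy group and is bonded to C4 and C7, and C4 carries a hydroxy group and the double-bonded O8. Same in both as well: C7 moves from N3 to O8. C7-O8 forms, N3-C7 breaks, N3-C4 rises to a double bond and C4-O8 drops to a single bond. C7, N3, C4 and O8 make up the ring of four atoms at the transition state.

The one difference is the group on C7: hydroxy in `O=[C:7](O)[N:3](O)[C:4](O)=[O:8]>>O=[C:7](O)[O:8]/[C:4](O)=[N:3]/O`, methyl in `C[C:7](=O)[N:3](O)[C:4](O)=[O:8]>>C[C:7](=O)[O:8]/[C:4](O)=[N:3]/O`. The varied group sits directly on C7, an atom that gains one bond and loses one. Nothing has to be reached through a chain of atoms here.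

Open questions for later me: what does swapping this group do to the barrier? What happens to each of the two bonds at C7? Do those bonds change evenly in both versions? Where does the step end?

Energies need their terms: the level is ωB97M-V/def2-TZVP//B3LYP-D3(BJ)/def2-SVP in the gas phase and the energies are given in electronic energy, unless something else is named; a barrier is counted from the minimum at the reactant end of the path. In the calculation, going from the methyl member to the hydroxy member raises the barrier in electronic energy above the minimum at the reactant end of the path at ωB97M-V/def2-TZVP//B3LYP-D3(BJ)/def2-SVP in the gas phase by 10.5 kcal/mol, from 33.1 kcal/mol to 43.6 kcal/mol.

Now each transition state, one bond at a time. Start with C7-O8, the new bond at the atom with the varied group. In the optimised structures, C7-O8 at the transition state of the hydroxy member, 1.74 Å, is shorter than that bond at the transition state of the methyl member, 1.86 Å. Then N3-C7, the bond that breaks at that same atom. Here N3-C7 at the transition state of the hydroxy member, 1.86 Å, is shorter than that bond at the transition state of the methyl member, 1.95 Å.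

How far have the two bonds come in each version? A note on terms: by bond order is meant the Wiberg bond order in the IAO basis, at B3LYP-D3(BJ)/def2-SVP. The mean share of their change in bond order that the two forming and breaking bonds have made at the transition state of the methyl member, 53%, and that at the transition state of the hydroxy member, 54%, are about the same. At the transition state of the methyl member, N3-C7 is further along than C7-O8.

How evenly do the two bonds change? The synchronicity at the transition state of the hydroxy member, 0.88, is larger than that at the transition state of the methyl member, 0.77.

Where on the path does the saddle point stand? The transition state is central in both members.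

Now the far end of the step, with C7 on O8 and a double bond between N3 and C4. The reaction energy in electronic energy between the minima at the two ends of the path at ωB97M-V/def2-TZVP//B3LYP-D3(BJ)/def2-SVP in the gas phase for the methyl member, 9.8 kcal/mol, is lower than that for the hydroxy member, 12.1 kcal/mol.

Does the barrier go along with the C7-O8 distance at the transition state here?

In this pair the lower barrier in electronic energy above the minimum at the reactant end of the path at ωB97M-V/def2-TZVP//B3LYP-D3(BJ)/def2-SVP in the gas phase goes with the longer C7-O8 distance at the transition state.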